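What barrier and what transition state belong to the step `CC(=O)[N:2]=[C:5]=O.O=[CH2:3]>>CC(=O)[NH:2][C:5](=O)[CH:3]=O`?

The forecaster saw only the structures, the bonds that change, the level, the medium and what was asked; it saw no number of the calculation. Partner A is `[CH2:3]=O`, which bears C3 and H3, and partner B is `CC(=O)[N:2]=[C:5]=O`, which bears N2 and C5. In partner B an acetyl group stands on N2, and C5 stands between N2 and an oxygen atom. In partner A, C3 carries two hydrogens and a doubly bonded oxygen. Two bonds form, C5-C3 and N2-H3, and one breaks, C3-H3, while N2-C5 drops to a single bond. The reacting atoms C3, H3, N2 and C5 form a ring of four atoms at the transition state. In the product N2 carries the former H3, and C5 is a carbonyl carbon bonded to C3, which keeps its own oxygen.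

The forecaster reasoned that C5 should be a strong electrophile. It reasoned that the lone pair on N2 would be drawn into the acetyl carbonyl and that N2 would be a modest proton acceptor. Although a carbon is left nucleophilic by losing a proton, not a hydride, the forecaster mistakenly judged that H3 would have to leave C3 with partial hydride character while C3 turned nucleophilic toward C5. The forecaster thought this an awkward demand on a strong carbon-hydrogen bond. The forecaster pictured H3 in a cramped arrangement between two heavy atoms. The forecaster concluded that the barrier would lie above those for additions of polar hydrogen-heteroatom bonds. The forecaster judged the step exothermic by a moderate amount, and it reasoned that this would place the transition state near the middle of the path. The forecaster guessed a length for each of C5-C3 and N2-H3 at that point.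

Now the geometry. For the new carbon-carbon bond the calculation has C5-C3 measuring 1.54 Å at the product end of the path and C5-C3 measuring 2.01 Å at the transition state. The forecast of 2.00 Å for C5-C3 came out 0.01 Å too short, which counts as a hit. The new nitrogen-hydrogen bond shows N2-H3 measuring 1.02 Å at the product end of the path and N2-H3 measuring 1.35 Å at the transition state. The forecast of 1.35 Å for N2-H3 came out exactly right, which counts as a hit. The breaking bond goes from C3-H3 measuring 1.12 Å at the reactant end of the path to C3-H3 measuring 1.42 Å at the transition state.

Lengths alone leave the bonds hard to compare, and bond orders come next. Here, by bond order is meant the Wiberg bond order in the IAO basis, by charge the IAO charge, at B3LYP-D3(BJ)/def2-SVP. The optimised saddle point carries a C5-C3 bond order of 0.34 at the transition state, an N2-H3 bond order of 0.35 and a C3-H3 bond order of 0.34. Alongside these stands an N2-C5 bond order of 1.45. Expressed as progress, C5-C3 stands at 37% of its change in bond order, N2-H3 stands at 40% of its change in bond order and C3-H3 stands at 63% of its change in bond order. On average the three forming and breaking bonds stand at 47% of their change in bond order. On the question of position, the blind forecast that the transition state would be central holds: the saddle point is central. Along the path the bonds change in one stage.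

Between the partners, partner A has given up 0.15 e of charge at the transition state, and partner B has taken up 0.15 e of charge at the transition state. Among the frontier orbitals, the gap from the HOMO of partner B to the LUMO of partner A at B3LYP-D3(BJ)/def2-SVP, 6.8 eV, is larger than the gap from the HOMO of partner A to the LUMO of partner B at B3LYP-D3(BJ)/def2-SVP, 6.0 eV.

The energy side comes next. Energies are given in electronic energy at M06-2X/def2-TZVP//B3LYP-D3(BJ)/def2-SVP in the gas phase, unless something else is named, and a barrier is counted from the complex of the two partners. Deforming the partners has a price: the electronic distortion energy of partner A at B3LYP-D3(BJ)/def2-SVP in the gas phase, 23.1 kcal/mol, is smaller than that of partner B, 27.5 kcal/mol. The same geometry carries an electronic interaction energy of 17.0 kcal/mol between the two distorted partners at the transition state at B3LYP-D3(BJ)/def2-SVP in the gas phase. From end to end, the step has a reaction energy in electronic energy between the minima at the two ends of the path at M06-2X/def2-TZVP//B3LYP-D3(BJ)/def2-SVP in the gas phase that comes to -19.4 kcal/mol.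

One figure for the climb is a barrier in electronic energy above the separated molecules at B3LYP-D3(BJ)/def2-SVP in the gas phase that comes to 67.5 kcal/mol. The climb that answers the question is a barrier in electronic energy above the complex of the two partners at M06-2X/def2-TZVP//B3LYP-D3(BJ)/def2-SVP in the gas phase that comes to 75.3 kcal/mol. The blind forecast of 42.0 kcal/mol for the barrier in electronic energy above the complex of the two partners at M06-2X/def2-TZVP//B3LYP-D3(BJ)/def2-SVP in the gas phase came out 33.3 kcal/mol too low.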